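The question: in the step `N/[C:8](=[NH+:4]/[CH3:9])[C@@H:7](O)[O-:5]>>[H]/[N:4]=[C:8](/N)[CH:7](O)[O:5][CH3:9]`, where C9-O5 has to be made and C9-N4 has to be broken, what happens at the reacting atoms, and what barrier does the step carry? In this step, as in every member of its class, a carbon-oxygen bond forms and a carbon-nitrogen bond breaks; the members are steps that start from one molecule, all from a public data set and recomputed here. Of a structure only the changing bonds, and which of them have an atom in common, decide on membership; 10 non-hydrogen atoms is the largest member's size. The reactant is one neutral molecule that holds two opposite formal charges. Its positive charge stands on N4, which is doubly bonded to C8 and bears one hydrogen and the methyl group of C9. Its negative charge stands on O5, an oxygen bonded to C7 alone. C8 carries an amino group besides N4, and C7 carries a hydroxyl group and one hydrogen besides O5. C7 and C8 are directly bonded, so the chain N4, C8, C7, O5 links the two charged atoms. C9 is the one atom common to both bonds that are made and broken, and the methyl group it belongs to changes partner from N4 to O5. In the product, C9-O5 is the new bond: O5 is a neutral oxygen bearing C7 and the methyl group, and N4 is a neutral nitrogen bearing C8 and its one hydrogen. In this class one molecule passes through the saddle point; level, geometries and harmonic frequencies: B3LYP-D3(BJ)/def2-SVP, gas phase; both barriers count from the minimum at the reactant end of the path. Zero-point energy is what a molecule's vibrations keep at absolute zero; a barrier takes in its change from starting point to saddle point. With zero-point energy the barrier of this step reads 64.0 kcal/mol, in electronic energy 66.8 kcal/mol: they differ by the correction, -2.8 kcal/mol. Four in five of 137 counted steps of the class show a correction from -2.7 kcal/mol to -0.9 kcal/mol, median -2.1 kcal/mol; this step's correction lies under that range. Taking 2.1 kcal/mol off the electronic barrier of each of these steps gave the one with zero-point energy to within 1.2 kcal/mol in at least four cases in five: the margin to keep. The rule's answer for this step is 64.7 kcal/mol, the calculated barrier 64.0 kcal/mol; they part by 0.7 kcal/mol: inside the margin; the margin is the greater distance from the median to an end of the range, so a step past the end nearer the median may still fall inside it.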